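Which end of the other molecule does the tert-butyl carbon of the alkyne bond to, and what barrier goes with each choice?

Let us start with what both choices have in common. The same two molecules go in: `CC[C:3]#[N+:9][CH2-:1]` and `CC(C)(C)[C:7]#[CH:2]`. In the molecule with the nitrogen, C1 is a methylene end with a formal negative charge, N9 carries the formal positive charge, and C3 carries the ethyl group. In the alkyne, C7 carries the tert-butyl group and C2 carries the hydrogen. Each choice joins C1 and C3 to the two alkyne carbons, one to each, so two new carbon-carbon bonds form in the same step. C2-C7 is drawn triple in the alkyne and double in both products, and C3-N9 likewise goes from triple to double.

Now the fork. On the path called substituted carbon at unsubstituted carbon, `CC[C:3]#[N+:9][CH2-:1].CC(C)(C)[C:7]#[CH:2]>>CC[C:3]1=[N:9][CH2:1][C:7](C(C)(C)C)=[CH:2]1`, C3-C2 forms and C1-C7 forms, and the product is `CCC1=NCC(C(C)(C)C)=C1`. On the path called substituted carbon at substituted carbon, `CC[C:3]#[N+:9][CH2-:1].CC(C)(C)[C:7]#[CH:2]>>CC[C:3]1=[N:9][CH2:1][CH:2]=[C:7]1C(C)(C)C`, C3-C7 forms and C1-C2 forms, and the product is `CCC1=NCC=C1C(C)(C)C`. Each ring as drawn has five atoms, one of them nitrogen. In the first product the carbon bearing the tert-butyl group is bonded to the ring methylene; in the second it is bonded to the carbon bearing the ethyl group.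

One word on measuring: by bond order is meant the Wiberg bond order in the IAO basis, at B3LYP-D3(BJ)/def2-SVP. So the questions are these. How far has each new bond come at each transition state? Are the two bonds of a path equally far along? What barrier does each path have?

Take the substituted carbon at unsubstituted carbon path. C3-C2 has covered 19% of the way to its product bond order at the transition state of the substituted carbon at unsubstituted carbon path, and C1-C7 has covered 18% of the way to its product bond order. Comparing the pair, C3-C2 and C1-C7 are about equally far along at the transition state of the substituted carbon at unsubstituted carbon path.

Turn to the substituted carbon at substituted carbon path. C3-C7 has covered 18% of the way to its product bond order at the transition state of the substituted carbon at substituted carbon path, and C1-C2 has covered 22% of the way to its product bond order. Comparing this pair, at the transition state of the substituted carbon at substituted carbon path, C1-C2 and C3-C7 are about equally far along.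

Now the energies, with one convention to keep in mind: unless something else is named, an energy here is an electronic energy at ωB97M-V/def2-TZVP on geometries from B3LYP-D3(BJ)/def2-SVP in the gas phase and a barrier is counted from the separated molecules. Placing the two transition states on that scale, going from the substituted carbon at substituted carbon path to the substituted carbon at unsubstituted carbon path raises the barrier in electronic energy above the separated molecules at ωB97M-V/def2-TZVP//B3LYP-D3(BJ)/def2-SVP in the gas phase by 1.9 kcal/mol, from 8.2 kcal/mol to 10.1 kcal/mol. With both barriers in hand, the substituted carbon at substituted carbon path is favoured over the substituted carbon at unsubstituted carbon path, of the paths computed.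

What sets the two transition states apart? Begin with the average progress of the new bonds at each one. The mean share of their change in bond order that the two forming bonds have made at the transition state of the substituted carbon at substituted carbon path, 20%, and that at the transition state of the substituted carbon at unsubstituted carbon path, 18%, are about the same. And where do the transition states lie along their paths? The transition state is early in both paths. How evenly do the two new bonds move within each path? The synchronicity at the transition state of the substituted carbon at substituted carbon path, 0.91, is smaller than that at the transition state of the substituted carbon at unsubstituted carbon path, 0.97.

What about the two products, measured against the starting molecules? The reaction energy in electronic energy between the separate, relaxed molecules of the two sides at ωB97M-V/def2-TZVP//B3LYP-D3(BJ)/def2-SVP in the gas phase on the substituted carbon at substituted carbon path, -94.0 kcal/mol, is higher than that on the substituted carbon at unsubstituted carbon path, -96.5 kcal/mol.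

And the barriers at the level that supplied the geometries? The barrier in electronic energy above the separated molecules at B3LYP-D3(BJ)/def2-SVP in the gas phase on the substituted carbon at substituted carbon path, 6.0 kcal/mol, is lower than that on the substituted carbon at unsubstituted carbon path, 7.3 kcal/mol.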